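In `C[C@:5]12C[C@H](C3CC3)[C@H:4]([CH:7]=[N:6]1)[N:1]=[N:8]2>>C[C:5]1=[N:6][CH:7]=[CH:4][C@@H](C2CC2)C1.[N:1]#[N:8]` the bonds that have to be broken are C5-N8 and N1-C4.

The step drawn here, read from left to right, is a retro-Diels-Alder loss of dinitrogen from the bicyclic adduct of an azine and an alkene.

No bond forms between atoms that were apart in the reactant; what else changes is drawn as a change of bond order between neighbours that stay bonded. The reactant, `C[C@:5]12C[C@H](C3CC3)[C@H:4]([CH:7]=[N:6]1)[N:1]=[N:8]2`, is a bicycle whose two bridgeheads are C5 and C4. Three bridges of two atoms each join them. One is the pair N8 and N1, joined by a double bond, and this is the unit that departs. A second is the pair N6 and C7, also joined by a double bond, with N6 bonded to C5 and C7 bonded to C4. The third is a pair of unlabelled carbons: a methylene attached to C5 and a methine attached to C4.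

The two breaking bonds end on carbons that are substituted differently. C5 has four non-hydrogen neighbours: the methyl group, the ring methylene, N6 and N8. C4 has N1, C7, the ring methine and one hydrogen. The cyclopropyl group is attached to that methine, which places it next to C4 and on no labelled atom. The methyl group, by contrast, stands directly on C5. C7 carries one hydrogen, and N6, N1 and N8 carry no substituent.

As C5-N8 and N1-C4 break, N1 and N8 leave as dinitrogen, `[N:1]#[N:8]`, and N8-N1 rises to a triple bond. In the remaining molecule, `C[C:5]1=[N:6][CH:7]=[CH:4][C@@H](C2CC2)C1`, C5-N6 rises to a double bond, C4-C7 rises to a double bond, and C7-N6 drops to a single bond. This organic product is a single six-membered ring with one ring nitrogen, and it keeps the methyl and cyclopropyl groups. Of the three stereocentres drawn in the reactant, the product keeps the carbon bearing the cyclopropyl group; C5 and C4 carry no stereo mark there. No atom in any of the three species is drawn with a formal charge.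

Energies are electronic, at B3LYP-D3(BJ)/def2-SVP in the gas phase, counted from the minimum at the reactant end of the path; how far a bond has come means the share made of its change in Wiberg bond order between the path's two ends.

This step's barrier is 7.3 kcal/mol and its reaction energy -34.1 kcal/mol.

The saddle point has C5-N8 at 1.82 Å (bond order 0.56) and N1-C4 at 1.83 Å (bond order 0.58).

At the saddle point the two breaking bonds have come 39% of their way on the mean; its class, 376 steps computed alike, has a median of 39%, with eight of ten from 36% to 42%: this step lies inside that span.

These steps split at their median reaction energy, -35.3 kcal/mol: the more downhill half has its saddle points at a median of 38%, the other half at 39%: within a point of each other: in this class the two halves do not part; this step is of the less downhill half.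

Its class beside two others computed alike, in the order of their median reaction energies; each gives that median and the median of how far the bonds have come at the saddle points: this step's own class, 376 steps: -35.3 kcal/mol, 39%; 507 steps of the kind a 1,3-dipolar cycloaddition of an azide to an alkene: -20.3 kcal/mol, 35%; 354 steps of the kind a four-electron ring opening of a 1-azetine: -6.3 kcal/mol, 47%.

A next step of this step's class has 3 points to allow for around the class's median: eight of ten or more of its steps keep within that.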